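`C[C:3]#[C:2][C@H:9]1C[NH:4]1`

What does exchanging the methyl group on C3 for a hydroxymethyl group do to the barrier of the ring expansion `C[C:3]#[C:2][C@H:9]1C[NH:4]1>>C[C:3]1=[C:2]=[CH:9]C[NH:4]1`?

In the methyl member `C[C:3]#[C:2][C@H:9]1C[NH:4]1` the group sits on C3, the alkyne carbon that is bonded to no ring atom, and C2 joins C3 to C9 of the three-membered ring, which also holds N4. The hydroxymethyl member `OC[C:3]#[C:2][C@H:9]1C[NH:4]1` differs at that one position: its group stands on C3 too, with the oxygen on the carbon attached to C3. In both members N4 leaves C9 and binds C3. C3-N4 forms and C9-N4 breaks, while C3-C2, drawn triple in the reactant, is drawn double in the product, and C2-C9, drawn single in the reactant, is drawn double as well. A five-membered ring closes. The varied group stands directly on an atom that gains a bond.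

The forecaster reasoned that both groups were small saturated carbon groups. The forecaster expected the approach of N4 to C3 to be nearly the same in the two members. It reasoned that the oxygen of the hydroxymethyl group should pull a little electron density from the alkyne and leave C3 slightly more receptive to the lone pair on N4. The forecaster expected this inductive pull to give the hydroxymethyl member the lower barrier. It thought the pull would be weakened by its passage through one saturated carbon.

For the energies, barriers are counted from the minimum at the reactant end of the path; unless something else is named they are given in electronic energy, in the gas phase, at ωB97M-V/def2-TZVP//B3LYP-D3(BJ)/def2-SVP. The blind forecast that the hydroxymethyl member would have the lower barrier holds: the barrier in electronic energy above the minimum at the reactant end of the path at ωB97M-V/def2-TZVP//B3LYP-D3(BJ)/def2-SVP in the gas phase for the hydroxymethyl member, 77.1 kcal/mol, is lower than that for the methyl member, 79.3 kcal/mol. As for the size of the gap, the blind forecast of 1.5 kcal/mol for the gap by which the hydroxymethyl member would lie below the other, both barriers taken in electronic energy above the minimum at the reactant end of the path at ωB97M-V/def2-TZVP//B3LYP-D3(BJ)/def2-SVP in the gas phase, came out 0.7 kcal/mol too small, which counts as a hit. Between the two members, the barrier in electronic energy above the minimum at the reactant end of the path at ωB97M-V/def2-TZVP//B3LYP-D3(BJ)/def2-SVP in the gas phase of the hydroxymethyl member lies 2.2 kcal/mol below that of the methyl member.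

Now each member's transition state. The bond that forms at the substituted carbon is the one to ask about. C3-N4 at the transition state of the hydroxymethyl member, 2.23 Å, is longer than that bond at the transition state of the methyl member, 2.14 Å. The bond that breaks stands on the other side of N4. C9-N4 at the transition state of the hydroxymethyl member, 2.10 Å, is longer than that bond at the transition state of the methyl member, 2.03 Å.

Turning to how far each bond has come, the bond orders are of Wiberg's kind, in the IAO basis, at B3LYP-D3(BJ)/def2-SVP. C9-N4 is further along than C3-N4 at the transition state of the methyl member, and at the transition state of the hydroxymethyl member, C9-N4 is further along than C3-N4. For overall progress, the mean share of their change in bond order that the two forming and breaking bonds have made at the transition state of the methyl member, 50%, and that at the transition state of the hydroxymethyl member, 49%, are about the same. On the position along the path, the transition state is central in both members. As to how evenly the bonds change, the synchronicity at the transition state of the methyl member, 0.43, is larger than that at the transition state of the hydroxymethyl member, 0.35. At the end of the step, the reaction energy in electronic energy between the minima at the two ends of the path at ωB97M-V/def2-TZVP//B3LYP-D3(BJ)/def2-SVP in the gas phase for the hydroxymethyl member, -2.4 kcal/mol, is lower than that for the methyl member, 3.4 kcal/mol.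

And how does the barrier go with the C3-N4 distance at the transition state?

In this pair the lower barrier in electronic energy above the minimum at the reactant end of the path at ωB97M-V/def2-TZVP//B3LYP-D3(BJ)/def2-SVP in the gas phase goes with the longer C3-N4 distance at the transition state.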